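`C[C@H](OC[CH3:2])[CH:8]=[O:5]`

The reactant is an aldehyde with an ether oxygen on the neighbouring carbon, and that oxygen carries an ethyl group whose methyl end is C2: `C[C@H](OC[CH3:2])[CH:8]=[O:5]>>C[C@@H]1OC[CH2:2][C@H:8]1[OH:5]`. A carbon-carbon bond forms, a hydrogen-oxygen bond forms, a carbon-hydrogen bond breaks and a carbon-oxygen double bond becomes a single bond: this step and the other members of its class, steps that start from one molecule, taken from two public data sets and computed anew, share this pattern of bonds. In the steps of one class the same bonds change and the same ones share an atom; the members have at most 10 non-hydrogen atoms.

Start at the carbonyl. C8 is the aldehyde carbon: it holds one hydrogen, is double-bonded to O5, and is attached to a carbon that bears one hydrogen, a methyl group and the ether oxygen. C2 is the end carbon of the ethyl group, with three hydrogens, H2 among them, and a methylene carbon as its one carbon neighbour. Along the chain, three atoms stand between C2 and C8: that methylene carbon, the ether oxygen and the methyl-bearing carbon. No atom in either drawing carries a formal charge.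

All the changes lie within this one molecule. C2-C8 forms, joining the two ends of that chain, and O5-H2 forms. C2-H2 breaks, and C8-O5 drops to a single bond. At the saddle point C2, H2, O5 and C8 form a ring of four atoms.

What is new in the product is a five-membered ring holding the ether oxygen, with a hydroxyl group on C8. C8 now bears O5, one hydrogen and C2, and C2 is a ring methylene.

In this class one molecule passes through the saddle point; its barriers here are measured from the minimum at the reactant end of the path, at B3LYP-D3(BJ)/def2-SVP, on that level's own geometries and harmonic frequencies, the gas ideal at 1 atm, 298.15 K. Zero-point energy, thermal enthalpy and entropy all change on the way up; the first two changes, and minus the temperature times the third, make the electronic barrier a free energy of activation. In electronic energy the barrier is 77.2 kcal/mol, in free energy 76.3 kcal/mol: this step's correction comes to -0.9 kcal/mol. Among 96 steps of this class the correction runs from -3.3 kcal/mol to -1.1 kcal/mol in four cases of five, with -2.3 kcal/mol as its median; the step told here lies over that range. An estimate for a further step of the class: its electronic barrier with 2.3 kcal/mol taken off, give or take 1.2 kcal/mol; at least four counted steps in five bear that out. Here: 77.2 kcal/mol less 2.3 kcal/mol leaves 74.9 kcal/mol, against 76.3 kcal/mol computed: 1.4 kcal/mol apart, outside the margin.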